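In `C/[C:2]([CH3:9])=[C:1](\c1ccccc1F)[CH:5]=[O:8]>>C[C:2](=[CH2:9])/[C:1](c1ccccc1F)=[CH:5]\[OH:8]`, C1 holds a fluorophenyl ring, with its fluorine on the ring carbon next to the point of attachment, and the aldehyde carbon C5; C2 holds two methyl groups, one of them C9, which bears H9.

As drawn, from left to right, this step is a [1,5] sigmatropic shift of hydrogen from a methyl group, cis to the carbonyl group, to the oxygen of an enone or enal, giving a dienol.

What are the two molecules? The reactant is an enal: C5 is double-bonded to O8 and joined to C1, and C1 is double-bonded to C2. The product is a dienol: C9 is a methylene end double-bonded to C2, C2 is joined to C1, C1 is double-bonded to C5, and O8 is a hydroxyl oxygen on C5.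

Which bonds change between them? H9 passes from C9 to O8: H9-C9 breaks and H9-O8 forms. C9-C2 rises to a double bond, and C2-C1 drops to a single bond. C1-C5 rises to a double bond, and C5-O8 drops to a single bond.

The zero of every barrier is the reactant at its lowest located minimum; one level serves throughout, B3LYP-D3(BJ)/def2-SVP, and the energies are electronic; nothing was optimised in a solvent model: the gas-phase geometries are kept, and the energy in such a model is computed on them as they are.

In the gas phase this step's barrier is 25.4 kcal/mol; in a conductor-like polarizable continuum model of acetonitrile it is 26.2 kcal/mol, a shift of +0.8 kcal/mol with the change of medium.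

Across the 169 steps counted in this class, the barrier shifts by a median of +1.1 kcal/mol, in eight of ten steps by +0.7 kcal/mol to +1.5 kcal/mol; this step, itself counted, lies within that span.

As for a further step of this class, the barrier in the gas phase plus 1.1 kcal/mol serves as the estimate of the one in the conductor-like model of acetonitrile; that estimate has a margin of 0.4 kcal/mol (so far does the span reach from its median); no error of a continuum model is in that margin, only the spread of the shift.

On the present step 25.4 kcal/mol plus 1.1 kcal/mol comes out at 26.5 kcal/mol, while the conductor-like model of acetonitrile gives 26.2 kcal/mol, a distance of 0.3 kcal/mol, inside the margin; had nothing been added, 0.8 kcal/mol would lie between the two.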